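Question: which bonds have to be made and broken in `[CH:7]#[N+:9][NH-:8].C[C:2](C)=[CH:5]C=O>>C[C:2]1(C)[NH:8][N:9]=[CH:7][C@@H:5]1C=O`, and what sits at the reacting atoms? As drawn, from left to right, this step is a 1,3-dipolar cycloaddition of a nitrile imine to an alkene. Two bonds form, C7-C5 and N8-C2, and none of the drawn bonds breaks. C7-N9, a triple bond in the reactant `[CH:7]#[N+:9][NH-:8]`, drops to a double bond, and C5-C2, the double bond of `C[C:2](C)=[CH:5]C=O`, drops to a single bond. In the nitrile imine, C7 carries one hydrogen, N9 carries the positive formal charge, and N8 carries one hydrogen and the negative formal charge. In the alkene, C2 carries two methyl groups, and C5 carries one hydrogen and an aldehyde group. The product `C[C:2]1(C)[NH:8][N:9]=[CH:7][C@@H:5]1C=O` is a neutral molecule with a five-membered ring made of C2, N8, N9, C7 and C5. C5 is drawn there with a defined configuration. The geometries come from B3LYP-D3(BJ)/def2-SVP and stay the same at both levels; all energies are electronic energies in the gas phase; by reaction energy is meant the difference between the separate, relaxed molecules of the two sides. At B3LYP-D3(BJ)/def2-SVP this step's reaction energy is -56.7 kcal/mol; at ωB97M-V/def2-TZVP it is -64.7 kcal/mol; the shift is -8.0 kcal/mol. In this class, with 323 steps counted, shifts run from -6.4 kcal/mol to -2.9 kcal/mol in eight cases of ten, with a median of -5.1 kcal/mol; among those counted, this step lies under that span. As to a further step of the class, the reaction energy at ωB97M-V/def2-TZVP is estimated as the one at B3LYP-D3(BJ)/def2-SVP less 5.1 kcal/mol, give or take 2.2 kcal/mol, that span's farthest reach from its median; the margin tells how well the one level can stand in for the other in this class, not how accurate either is. This step by the rule: -56.7 kcal/mol less 5.1 kcal/mol comes to -61.8 kcal/mol; the calculation at ωB97M-V/def2-TZVP has -64.7 kcal/mol; the two values lie 2.9 kcal/mol apart, outside the margin.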